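Which bonds have to be made and broken in this step? Read them off the drawing, with the labels on the reacting atoms: `CO[c:9]1[cH:8][cH:5]o[cH:4]1.FC(F)C[CH:2]=[O:7]>>CO[C:9]1=[CH:8][C@H:5]2O[C@@H:4]1[C@@H:2](CC(F)F)[O:7]2`. As drawn, from left to right, this step is a hetero-Diels-Alder reaction of a diene with a heterodienophile. Two new bonds form, C4-C2 and C5-O7. In the five-membered ring of `CO[c:9]1[cH:8][cH:5]o[cH:4]1`, C4 and C5 are the two carbons bonded to the ring oxygen, and C2 and O7 are the carbonyl carbon and oxygen of `[O:7]=[CH:2]CC(F)F`. Now for what has to give way. C2-O7 drops to a single bond, C4-C9 drops to a single bond and C8-C5 drops to a single bond, and C9-C8 rises to a double bond. At the saddle point the reacting atoms form a ring of six atoms, and the shape is endo.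

That saddle point and the minima on both sides were optimised at B3LYP-D3(BJ)/def2-SVP, in gas phase. Every other level you meet today is a single point on those geometries. So you have two questions. How high is the barrier? And what does each other level give for it?

Unless something else is named, barriers are counted from the separated molecules and given in electronic energy, in the gas phase, at B3LYP-D3(BJ)/def2-SVP. The calculation gives a barrier that comes to 15.4 kcal/mol in electronic energy above the separated molecules at B3LYP-D3(BJ)/def2-SVP in the gas phase. Now take the single points one name at a time. Your first is a barrier that comes to 22.2 kcal/mol in electronic energy above the separated molecules at B3LYP/def2-SVP//B3LYP-D3(BJ)/def2-SVP in the gas phase. Next on your list stands a barrier that comes to 11.9 kcal/mol in electronic energy above the separated molecules at PBE0-D3(BJ)/def2-SVP//B3LYP-D3(BJ)/def2-SVP in the gas phase. Then you come to a barrier that comes to 16.6 kcal/mol in electronic energy above the separated molecules at ωB97X-D/def2-SVP//B3LYP-D3(BJ)/def2-SVP in the gas phase. The last name brings a barrier that comes to 16.9 kcal/mol in electronic energy above the separated molecules at ωB97M-V/def2-TZVP//B3LYP-D3(BJ)/def2-SVP in the gas phase.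

What about the far end of the path, the product itself? Here you start with a reaction energy that comes to -2.4 kcal/mol in electronic energy between the separate, relaxed molecules of the two sides at B3LYP-D3(BJ)/def2-SVP in the gas phase. The first single point has a reaction energy that comes to 4.3 kcal/mol in electronic energy between the separate, relaxed molecules of the two sides at B3LYP/def2-SVP//B3LYP-D3(BJ)/def2-SVP in the gas phase. Write down next a reaction energy that comes to -10.5 kcal/mol in electronic energy between the separate, relaxed molecules of the two sides at PBE0-D3(BJ)/def2-SVP//B3LYP-D3(BJ)/def2-SVP in the gas phase. Your fourth entry is a reaction energy that comes to -6.9 kcal/mol in electronic energy between the separate, relaxed molecules of the two sides at ωB97X-D/def2-SVP//B3LYP-D3(BJ)/def2-SVP in the gas phase. The fifth is a reaction energy that comes to -6.9 kcal/mol in electronic energy between the separate, relaxed molecules of the two sides at ωB97M-V/def2-TZVP//B3LYP-D3(BJ)/def2-SVP in the gas phase.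

Back to the saddle point, then, and to the gaps: how far does each single point stand from the level of the geometry? Take them in the same order. Going from B3LYP-D3(BJ)/def2-SVP to B3LYP/def2-SVP//B3LYP-D3(BJ)/def2-SVP, in electronic energy in the gas phase, raises the barrier, counted from the separated molecules, by 6.8 kcal/mol. And the second name? Going from B3LYP-D3(BJ)/def2-SVP to PBE0-D3(BJ)/def2-SVP//B3LYP-D3(BJ)/def2-SVP, in electronic energy in the gas phase, lowers the barrier, counted from the separated molecules, by 3.5 kcal/mol. The third? Going from B3LYP-D3(BJ)/def2-SVP to ωB97X-D/def2-SVP//B3LYP-D3(BJ)/def2-SVP, in electronic energy in the gas phase, raises the barrier, counted from the separated molecules, by 1.2 kcal/mol. And the fourth? Going from B3LYP-D3(BJ)/def2-SVP to ωB97M-V/def2-TZVP//B3LYP-D3(BJ)/def2-SVP, in electronic energy in the gas phase, raises the barrier, counted from the separated molecules, by 1.5 kcal/mol.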